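The question is which bonds change in `C[N+:6](=[CH2:1])[N-:9]C(=O)C(F)(F)F.[CH2:2]=[CH2:3]>>C[N:6]1[CH2:1][CH2:2][CH2:3][N:9]1C(=O)C(F)(F)F` and what barrier this step has. In `C[N+:6](=[CH2:1])[N-:9]C(=O)C(F)(F)F` a methyl group sits on N6 and a trifluoroacetyl group on N9, and C1 is a methylene end with two hydrogens; `[CH2:2]=[CH2:3]` is ethylene, with two hydrogens on each of C2 and C3. As drawn, from left to right, this step is a 1,3-dipolar cycloaddition of an azomethine imine to an alkene. As drawn, N6 carries the positive formal charge and a double bond to C1, and N9 carries the negative formal charge and is bonded to the carbonyl carbon of its acyl group. Two bonds form: C1-C2 joins one end of the dipole to ethylene, and N9-C3 joins the other end. The double bond C1-N6 drops to a single bond, and the double bond C2-C3 drops to a single bond. The product `C[N:6]1[CH2:1][CH2:2][CH2:3][N:9]1C(=O)C(F)(F)F` is a neutral five-membered ring with two adjacent nitrogens, in which C1, C2 and C3 are three methylene groups in a row and N9, now bonded to C3, is an amide nitrogen. Electronic energies in the gas phase, barriers from the separated molecules; both levels on geometries from B3LYP-D3(BJ)/def2-SVP. The barrier of this step: 4.3 kcal/mol at B3LYP-D3(BJ)/def2-SVP; 8.3 kcal/mol at B3LYP-D3(BJ)/def2-TZVP; the move, +4.0 kcal/mol. In its class, 339 steps computed alike, the same change comes to +4.9 kcal/mol in the median and to between +3.8 kcal/mol and +6.1 kcal/mol in eight of ten: this step lies inside that span. What carries over to a next step computed alike is the barrier at B3LYP-D3(BJ)/def2-SVP plus the class's median, with an allowance of 1.2 kcal/mol, as an estimate of the barrier at B3LYP-D3(BJ)/def2-TZVP: no fewer than eight of ten counted steps lay within the allowance. Before anything is added, this step's two barriers stand 4.0 kcal/mol apart; the sum comes to 9.2 kcal/mol with the median, 0.9 kcal/mol away: within the allowance. None of the 339 steps counted is this step.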